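Notes to self on the loss of dihydrogen from the dimethylpyrrole `C[c:6]1[cH:7][nH:8][c:3]([CH3:9])[cH:4]1`. Read the drawing before anything else. The ring has five atoms with the nitrogen N8 carrying its own hydrogen. On one side of N8 sits C3, which bears the methyl carbon C9. On the other side sits C7, which bears only the hydrogen H7. C6, next to C7, carries the second methyl group, and that group takes no part. C4 closes the ring between C3 and C6.

With labels the step is `C[c:6]1[cH:4][c:3]([CH3:9])[nH:8][cH:7]1>>C[c:6]1[cH:4][c:3]([CH2+:9])[nH:8][c-:7]1.[H][H]`. C9-H9 breaks, C7-H7 breaks, and H9-H7 forms. The reacting atoms H9, C9, C3, N8, C7 and H7 make a ring of six atoms at the transition state. As drawn, the organic product `[CH2+:9][c:3]1[cH:4][c:6](C)[c-:7][nH:8]1` has a formal positive charge on C9 and a formal negative charge on C7, and the second product is `[H][H]`.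

What would one guess from the drawing alone? The forecaster reasoned that two strong bonds to hydrogen are given up for one new bond and a charge-separated product, so it expected a very costly climb. The forecaster thought the methyl hydrogen should leave as a hydride, with the cation left on C9 expected to be steadied by the lone pair of the nitrogen through the ring. The forecaster judged that the ring hydrogen would leave a poorly steadied carbanion, so it expected C9-H9 to stretch ahead of C7-H7. The forecaster argued that such a costly step should have a transition state that looks like the products. It also expected a continuous run from the top to the products, without a pause on the way.

Now the path itself, from the reactant end. Two conventions to fix: barriers are counted from the minimum at the reactant end of the path; unless something else is named they are given in electronic energy, in the gas phase, at B3LYP-D3(BJ)/def2-SVP. Also, the charges are IAO charges and the bond orders are of Wiberg's kind, in the IAO basis.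

Look at the three changing bonds near the start of the stretch, and at how much energy is already there. The calculation gives this standing: 4% into the stretch of the path in which the bonds change, the electronic energy at B3LYP-D3(BJ)/def2-SVP in the gas phase stands at 100.2 kcal/mol above the minimum at the reactant end of the path; H9-H7 is 1.91 Å long (bond order 0.02), C9-H9 is 1.14 Å long (0.89), C7-H7 is 1.15 Å long (0.87).

Next question: where is the top? According to the calculation, the transition state lies at 37% of the stretch of the path in which the bonds change. On the position of the top, the blind forecast that the transition state would be late does not hold: judged by how far the bond changes have come, the transition state is central.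

How high is it? The calculation gives a 133.0 kcal/mol barrier in electronic energy above the minimum at the reactant end of the path at B3LYP-D3(BJ)/def2-SVP in the gas phase. A single point on the same geometry gives a 133.4 kcal/mol barrier in electronic energy above the minimum at the reactant end of the path at ωB97M-V/def2-TZVP//B3LYP-D3(BJ)/def2-SVP in the gas phase. On the height, the blind forecast of 105.0 kcal/mol for the barrier in electronic energy above the minimum at the reactant end of the path at B3LYP-D3(BJ)/def2-SVP in the gas phase came out 28.0 kcal/mol too low.

Do the two bonds to hydrogen go one by one? The calculation says that C7-H7 is half changed at 36% of the stretch of the path in which the bonds change, and that C9-H9 is half changed at 37% of that stretch. For the new bond, H9-H7 is half changed at 43% of that stretch. On the sequence, the blind forecast that C9-H9 would change before C7-H7 along the path does not hold: along the path C7-H7 and C9-H9 change together.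

Then look at the product end: where the two hydrogens stand relative to C9 and C7, and what energy remains. In the calculation, 98% into the stretch of the path in which the bonds change, the electronic energy at B3LYP-D3(BJ)/def2-SVP in the gas phase stands at 107.8 kcal/mol above the minimum at the reactant end of the path; H9-H7 is 0.79 Å long (bond order 0.92), C9-H9 is 2.17 Å long (0.04), C7-H7 is 2.11 Å long (0.05).

Last, the shape of the whole path: the blind forecast that the path would run in one stage holds: the path runs in one stage.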